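I start with a small ring ketone that has a cyano group on the carbon next to the carbonyl and an isopropyl group on the carbon across the ring from it: `CC(C)[C:9]1=[CH:1][C:8](=O)[C@@H:5]1C#N>>CC(C)/[C:9]([CH:1]=[C:8]=O)=[CH:5]/C#N`. The left side is a cyclobutenone, a four-membered ring of carbon atoms with one ketone and one ring double bond. Going round by label, C8 is the carbonyl carbon, C5 holds the cyano group and a hydrogen, C9 holds the isopropyl group, and C1 holds a lone hydrogen. C5 is the one stereocentre drawn on the left. C1-C9 is the ring double bond, and C8-C5 is the single bond between the carbonyl carbon and the carbon with the cyano group.

Now go through the two sides atom by atom. The right side has no ring: it is an open chain ending in a ketene, with the oxygen still on C8. C8-C5 breaks, and that one cut opens the ring. C8-C1 rises to a double bond, which gives the ketene end. C9-C5 rises to a double bond, and C1-C9 drops to a single bond. Read along the chain, the double bond that stood between C1 and C9 now stands between C9 and C5. C5 is no stereocentre on the right; it is a double-bond carbon, and the drawn product has the cyano group trans to the isopropyl group across C9-C5. One molecule goes in and one comes out. The isopropyl group, the cyano group and the oxygen all keep their carbons. One bond breaks, no bond forms between atoms that were unbonded, and the three others only shift between single and double. How high is the pass between these two structures?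

No structure was relaxed in a solvent: each number there rests on single points at the gas-phase geometries and is set against the gas phase; energies are electronic, at B3LYP-D3(BJ)/def2-SVP, the barrier counted from the minimum at the reactant end of the path; 0.5 kcal/mol or less counts as about the same. This ring opening has, in the calculation, a barrier of 22.3 kcal/mol in the gas phase. For acetonitrile, the conductor-like model lowers the barrier by 0.4 kcal/mol; SMD leaves it unchanged to the tenth of a kcal/mol: both count as about the same as in the gas phase. For toluene, the conductor-like model lowers the barrier by 0.1 kcal/mol; SMD raises it by 0.3 kcal/mol: both count as about the same as in the gas phase. In the conductor-like model the barrier comes out about the same in acetonitrile and in toluene: 0.3 kcal/mol apart. By charge is meant the IAO charge. The labelled atoms are the ring carbons C1, C5, C8 and C9 of the drawn reactant, and at them C8-C5 breaks, C8-C1 and C9-C5 each rise to a double bond, and C1-C9 drops to a single bond. The labelled atoms bear 0.23 e more charge, whatever its sign, at the transition state than at the reactant end of the path. In every 100 steps computed alike whose labelled atoms bear over 0.10 e more charge, signs aside, at the transition state, acetonitrile in the conductor-like model lowers the barrier in 64, raises it in 15 and leaves it about the same in 21: this step belongs to the 21 with about the same barrier; in SMD acetonitrile leaves this step's barrier about the same.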